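An allyl group on boron and a formyl group on a cyclopropane ring sit at the reacting atoms of `C1CO[B:1]([CH2:9][CH:6]=[CH2:3])O1.C1CC1[CH:5]=[O:7]>>C1CO[B:1]([O:7][C@@H:5](C2CC2)[CH2:3][CH:6]=[CH2:9])O1`. The step drawn here, read from left to right, is an allylboration of an aldehyde. On the left, B1 lies in a five-membered ring with two oxygen atoms and a two-carbon bridge. Its third bond goes to C9, the methylene end of an allyl chain of C9, C6 and C3, with the double bond drawn between C6 and C3. In the other reactant, C5 is the carbonyl carbon: it bears one hydrogen and the cyclopropane ring and is doubly bonded to O7. On the right stands a single molecule in which B1 has three oxygen neighbours, the two of its ring and O7. C5 there carries O7, one hydrogen, the cyclopropane ring and C3, and is drawn with a defined configuration. Two bonds are new on the product side: C3-C5, which joins the allyl end remote from boron to the carbonyl carbon, and B1-O7. C9-B1 is lost. C6-C9 rises to a double bond, which leaves C9 as a terminal methylene. C3-C6 drops to a single bond, and O7-C5 drops to a single bond. All energies are electronic energies in the gas phase; both levels are run on one set of geometries, from B3LYP-D3(BJ)/def2-SVP; reaction energies are differences between the separate, relaxed molecules of the two sides. This step's reaction energy is -41.0 kcal/mol at M06-2X/def2-TZVP and -38.9 kcal/mol at ωB97M-V/def2-TZVP: the reaction energy shifts by +2.1 kcal/mol. Within the class, over 98 counted steps, the shift has a median of +2.6 kcal/mol, eight of ten from +2.1 kcal/mol to +3.1 kcal/mol; this step is among those counted and lies at the lower end of that span. As to a further step of the class, add 2.6 kcal/mol to the value at M06-2X/def2-TZVP, and the result estimates its reaction energy at ωB97M-V/def2-TZVP; the margin is 0.5 kcal/mol, as far as that span reaches from the median; it is the shift's spread that the margin measures: how near either level comes to the true value is another matter. This step by the rule: -41.0 kcal/mol plus 2.6 kcal/mol comes to -38.4 kcal/mol; at ωB97M-V/def2-TZVP the calculation gives -38.9 kcal/mol; 0.5 kcal/mol apart, inside the margin.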